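Step for these notes: `CO[C:1]([CH2:2][C@@H:8](C)[CH:5]=[CH2:6])=[CH2:7]>>CO[C:1](=[CH2:2])[CH2:7][CH2:6]/[CH:5]=[CH:8]\C`. The forecaster's first thought was that six carbons would come together in one cyclic array, with the two double bonds each moving one position. It expected the substituents to tune that picture without changing its concerted character. The step drawn here, read from left to right, is a Cope rearrangement.

What the drawing gives: C8-C2 breaks and a new bond forms between the methylene ends C6 and C7. C5-C8 rises to a double bond and C2-C1 rises to a double bond, while C6-C5 and C1-C7 each drop to a single bond. The methoxy group sits on C1, the middle carbon of the C2, C1, C7 unit, and a methyl group sits on C8. The reacting atoms form a ring of six atoms, a chair.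

Now the reasoning from those structures. The forecaster reasoned that a methoxy group at that middle position would stabilize the partial radical character at the central atoms and lower the barrier against an unsubstituted diene. That group should also pull the transition state toward a tighter arrangement. The forecaster reasoned that the cis alkene between C5 and C8 would force the methyl on C8 into a pseudo-axial place, and it expected that cost to cancel part of the methoxy help. The forecaster concluded that the barrier would sit a little below that of the parent diene. It expected C8-C2 to be slightly shorter than C6-C7 at the transition state. The forecaster reasoned that trading a terminal alkene for an internal cis one would leave the step close to thermoneutral with a mild downhill slope, so it expected a central transition state.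

Energies next. Energies are given in electronic energy at ωB97M-V/def2-TZVP//B3LYP-D3(BJ)/def2-SVP in the gas phase and a barrier is counted from the reactant at its lowest located minimum, unless something else is named. For the two ends of the step, the calculation gives a reaction energy of 0.1 kcal/mol in electronic energy between the reactant and the product, each at its lowest located minimum at ωB97M-V/def2-TZVP//B3LYP-D3(BJ)/def2-SVP in the gas phase. Between them it finds a barrier of 43.3 kcal/mol in electronic energy above the reactant at its lowest located minimum at ωB97M-V/def2-TZVP//B3LYP-D3(BJ)/def2-SVP in the gas phase. The blind forecast of 32.0 kcal/mol for the barrier in electronic energy above the reactant at its lowest located minimum at ωB97M-V/def2-TZVP//B3LYP-D3(BJ)/def2-SVP in the gas phase came out 11.3 kcal/mol too low. The path runs in one stage.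

Then the geometry of the saddle point. The new bond ends as C6-C7 at 1.55 Å at the product end of the path, and the optimised saddle point has C6-C7 at 2.06 Å at the transition state. The forecast of 2.05 Å for C6-C7 came out 0.01 Å too short, which counts as a hit. The breaking bond shows C8-C2 at 1.55 Å at the reactant end of the path, then C8-C2 at 2.12 Å at the transition state. The forecast of 1.98 Å for C8-C2 came out 0.14 Å too short, which counts as a hit. C6-C7 at the transition state, 2.06 Å, is shorter than C8-C2, 2.12 Å. The forecast that C8-C2 would be the shorter of the two does not hold.

Now charges and bond orders. The bond orders are of Wiberg's kind, in the IAO basis and the charges are IAO charges, at B3LYP-D3(BJ)/def2-SVP. For the methylene ends of the new bond, the computed charges are -0.41 e on C7 at the reactant end of the path, then -0.32 e on C7 at the transition state, and in the next pair -0.30 e on C6 at the reactant end of the path, then -0.25 e on C6 at the transition state. For the carbons of the breaking bond they are -0.24 e on C2 at the reactant end of the path, then -0.30 e on C2 at the transition state, and in the next pair -0.08 e on C8 at the reactant end of the path, then -0.09 e on C8 at the transition state.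

How far has each bond come? The saddle point carries C6-C7 with a bond order of 0.50 and C8-C2 with a bond order of 0.45. The C8, C5, C6 unit has C5-C8 with a bond order of 1.42 and C6-C5 with a bond order of 1.42. The C2, C1, C7 unit has C2-C1 with a bond order of 1.39 and C1-C7 with a bond order of 1.36. C6-C7 stands at 51% of its change in bond order, and C8-C2 stands at 54% of its change in bond order. C8-C2 and C6-C7 are about equally far along at the transition state, with a synchronicity of 0.97 at the transition state. The two forming and breaking bonds have made 52% of their change in bond order on average at the transition state. For the position on the path, the blind forecast that the transition state would be central holds: this is a central transition state.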